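`N#C[C:9]1=[CH:1]CC[CH:4]=[CH:5]1.O=C[CH:2]=[CH2:6]`

On seeing the two structures, the forecaster pictured a cycloaddition in one kinetic event. It reasoned that the four-carbon unit C1, C9, C5, C4 inside the six-membered ring would add across the carbon-carbon double bond of the enal. The drawn structures show what has to happen: C1-C2 forms, C4-C6 forms, and the product is a bridged bicycle that keeps the cyano group on C9 and the aldehyde group on C2.

For the barrier, the forecaster argued that the cyano group would draw electrons out of the ring partner and that the aldehyde group would do likewise in the enal. It reasoned that both partners should then be poor in electrons, so that the pairing that usually speeds such additions would be largely absent. The forecaster judged a ring-locked cyclohexadiene to be a rather unwilling partner for such an addition. It expected the loss of entropy on joining two molecules to add to the free energy of activation.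

For the lengths, the forecaster thought that C6 would be the electrophilic end of the enal and that it would seek the terminus remote from the cyano group, C4. It expected C4-C6 to be the shorter of the two new contacts and expected C1-C2 to be the longer one. The cyano group was thought to damp this difference and should, to the forecaster, leave some of it standing. The forecaster concluded that two contacts of such lengths would mark a central transition state.

Now to the calculation. The names come first: partner A is `N#C[C:9]1=[CH:1]CC[CH:4]=[CH:5]1`, which bears C1, C4, C5 and C9, and partner B is `[CH2:6]=[CH:2]C=O`, which bears C2 and C6. In the optimised saddle point the reacting atoms form a ring of six atoms, in the exo arrangement with the enal s-cis, and the path has a single stage. The contact at the cyano-adjacent terminus comes out as C1-C2 at 2.46 Å at the transition state. On this length, the forecast of 2.35 Å for C1-C2 is 0.11 Å shorter than the calculated value and counts as a hit. The other contact is found as C4-C6 at 2.15 Å. The forecast of 2.15 Å for C4-C6 is exactly the calculated value and counts as a hit. At the far end, the finished bonds stand as C1-C2 at 1.56 Å at the product end of the path and C4-C6 at 1.55 Å.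

How far have the bonds come at the saddle point? A convention is needed here: the bond orders are of Wiberg's kind, in the IAO basis and the charges are IAO charges, at B3LYP-D3(BJ)/def2-SVP. By this count C1-C2 has made 27% of its change in bond order at the transition state, and C4-C6 has made 40% of its change in bond order. The mean is given too: on average the two forming bonds stand at 33% of their change in bond order. The bonds of the ring partner that change their order show a bond order of 1.44 for C1-C9, a bond order of 1.46 for C5-C4 and a bond order of 1.29 for C9-C5. The double bond of the enal shows a bond order of 1.46 for C2-C6. Regarding the place of the saddle point along the path, the blind forecast that the transition state would be central does not hold: this is an early transition state.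

Which way does charge flow between the partners? In the frontier orbitals, the gap from the HOMO of partner A to the LUMO of partner B at B3LYP-D3(BJ)/def2-SVP, 4.5 eV, is smaller than the gap from the HOMO of partner B to the LUMO of partner A at B3LYP-D3(BJ)/def2-SVP, 5.3 eV. In the computed structure partner A has given up 0.10 e of charge at the transition state.

The energies remain, and their convention is this: what follows is free energy (low modes after Grimme, 1 M) at ωB97M-V/def2-TZVP on geometries from B3LYP-D3(BJ)/def2-SVP in the gas phase wherever nothing else is named, with each barrier counted from the separated molecules. The cost of bending the two molecules into the shape of the saddle point is split unevenly: the electronic distortion energy of partner A at B3LYP-D3(BJ)/def2-SVP in the gas phase, 18.7 kcal/mol, is larger than that of partner B, 9.7 kcal/mol. Against this stands an electronic interaction energy of -18.2 kcal/mol between the two distorted partners at the transition state at B3LYP-D3(BJ)/def2-SVP in the gas phase. The product side is reached with a -20.7 kcal/mol reaction energy in free energy (low modes after Grimme, 1 M) between the separate, relaxed molecules of the two sides at ωB97M-V/def2-TZVP//B3LYP-D3(BJ)/def2-SVP in the gas phase. The choice of functional matters for the height of the saddle point: keeping the structures of the saddle point and of the minima on both sides as B3LYP-D3(BJ)/def2-SVP gave them, the barrier in free energy (low modes after Grimme, 1 M) above the separated molecules in the gas phase is 24.1 kcal/mol at B3LYP-D3(BJ)/def2-SVP, 30.7 kcal/mol at M06-2X/def2-TZVP, 31.4 kcal/mol at ωB97X-D/6-311+G(d,p), 33.0 kcal/mol at ωB97X-D/def2-TZVP and 31.9 kcal/mol at ωB97M-V/def2-TZVP. The reference value is a barrier in free energy (low modes after Grimme, 1 M) above the separated molecules at ωB97M-V/def2-TZVP//B3LYP-D3(BJ)/def2-SVP in the gas phase that comes to 31.9 kcal/mol. For this height, the blind forecast of 29.0 kcal/mol for the barrier in free energy (low modes after Grimme, 1 M) above the separated molecules at ωB97M-V/def2-TZVP//B3LYP-D3(BJ)/def2-SVP in the gas phase lies 2.9 kcal/mol under the calculated value.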